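Student: When this open chain closes to the bicycle, which of the two new bonds to nitrogen comes first, and how high is the climb?

Let us begin with what is drawn. The reactant is `[H]/[N:1]=[CH:7]\[C:8](C)=[C:5](\C)[N:6]=[CH2:2]`. N1 carries a hydrogen and is doubly bonded to C7, which carries a hydrogen as well. C7 is joined to C8, and C8 is doubly bonded to C5; each of these two carbons bears a methyl group. C5 is joined to N6, and N6 is doubly bonded to the methylene carbon C2. The product is `C[C-:5]1[N+:6](=[CH2:2])[C@@H:7]2[NH:1][C@@:8]21C`. In it a three-membered ring and a four-membered ring share one edge. N6 is drawn with a positive formal charge and C5 with a negative one. Two bonds form: C8-N1 closes the small ring and C7-N6 closes the other one. In the drawing C5-C8 drops to a single bond, and so does C7-N1.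

What would one expect from these drawings alone? The forecaster reasoned that the lone pair on N6 would attack C7 in the natural polarity, since C7 is doubly bonded to a nitrogen. It reasoned that this attack should create the charges of the product. The forecaster pictured N1 swinging over to C8 only once the four-membered ring was set up. C7-N6 was therefore expected to change before C8-N1, and the two closures were expected to be separate events through a single transition state. The forecaster thought that a charge-separated bicycle without its conjugation should lie high above the reactant, so the transition state should be product-like. Very costly rings and the lost conjugation should, in the forecaster's view, give a very high barrier.

Now we walk along the path. Two conventions are needed: barriers are counted from the minimum at the reactant end of the path; unless something else is named they are given in electronic energy, in the gas phase, at B3LYP-D3(BJ)/def2-SVP. Also, by bond order is meant the Wiberg bond order in the IAO basis.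

Look at the two nitrogen-carbon distances at a point in the opening part of the stretch: at 25% of the stretch of the path in which the bonds change the electronic energy at B3LYP-D3(BJ)/def2-SVP in the gas phase is 34.7 kcal/mol above the minimum at the reactant end of the path, with C8-N1 at 2.38 Å (bond order 0.06), C7-N6 at 2.06 Å (0.17).

The next place to inspect is the top of the profile, again with an eye on both closing contacts. There, at 76% of that stretch the energy is 67.9 kcal/mol, with C8-N1 at 1.97 Å (bond order 0.52), C7-N6 at 1.56 Å (0.83).

On the sequence of the two closures: the blind forecast that C7-N6 would change before C8-N1 along the path holds: along the path C7-N6 changes before C8-N1. The forecast that the path would run in two stages does not hold: along the path the bonds change in one stage.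

Where does the saddle point lie among the bond changes? The forecast that the transition state would be late holds: judged by how far the bond changes have come, the transition state is late.

That leaves the height. The path's own top corresponds to a barrier in electronic energy above the minimum at the reactant end of the path at B3LYP-D3(BJ)/def2-SVP in the gas phase that comes to 67.9 kcal/mol. A single-point energy on the same geometries yields a barrier in electronic energy above the minimum at the reactant end of the path at ωB97M-V/def2-TZVP//B3LYP-D3(BJ)/def2-SVP in the gas phase that comes to 69.7 kcal/mol. As for the number put forward in advance, the blind forecast of 60.0 kcal/mol for the barrier in electronic energy above the minimum at the reactant end of the path at B3LYP-D3(BJ)/def2-SVP in the gas phase came out 7.9 kcal/mol too low.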